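Bonds to make and bonds to give up, labels as drawn: `FC(F)(F)[C:6]#[N+:9][S-:4].C[C:7](c1c(F)c(F)c(F)c(F)c1F)=[O:2]>>C[C@:7]1(c2c(F)c(F)c(F)c(F)c2F)[C:6](C(F)(F)F)=[N:9][S:4][O:2]1`. The step drawn here, read from left to right, is a 1,3-dipolar cycloaddition of a nitrile sulfide to a carbonyl group. This way round is one of two ways in which these two partners could add; calculation alone does not settle which way such partners take in an experiment.

The new bonds are C6-C7 and S4-O2. The drawing pulls no pair of bonded atoms apart outright; what goes is multiple-bond character. C6-N9 is a triple bond on the left and a double bond on the right. C7-O2 drops to a single bond.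

On the left stand two molecules. The nitrile sulfide `FC(F)(F)[C:6]#[N+:9][S-:4]` has its three reacting atoms in a row, C6, N9 and S4, with a formal positive charge on N9 and a formal negative charge on the terminal S4. C6 carries a trifluoromethyl group. The other molecule, `C[C:7](=[O:2])c1c(F)c(F)c(F)c(F)c1F`, is a ketone: C7 is the carbonyl carbon and O2 its oxygen. C7 bears a methyl group and a pentafluorophenyl ring, attached through a ring carbon; every other carbon of that aryl ring carries a fluorine.

On the right stands a single molecule, `C[C@@:7]1(c2c(F)c(F)c(F)c(F)c2F)[O:2][S:4][N:9]=[C:6]1C(F)(F)F`, with a five-membered ring and no formal charges. Its ring atoms, in order, are C7, C6, N9, S4 and O2, and O2 closes back onto C7. S4 has N9 and O2 as its two neighbours. O2 has S4 and C7 as its two neighbours. C7 now has four different substituents: the methyl group, the pentafluorophenyl ring, O2 and C6. It is a stereocentre, and the product is drawn with one configuration there.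

The comparison is of electronic energies in the gas phase; one set of geometries, optimised at B3LYP-D3(BJ)/def2-SVP, serves both levels; each reaction energy is taken between the separate, relaxed molecules of the two sides. At B3LYP-D3(BJ)/def2-SVP this step's reaction energy is -20.7 kcal/mol; at B3LYP-D3(BJ)/def2-TZVP it is -19.5 kcal/mol, a shift of +1.2 kcal/mol. Within the class, over 67 counted steps, the median shift is +3.0 kcal/mol and eight of ten fall between +2.2 kcal/mol and +3.8 kcal/mol; not among those counted, this step lies under that span. Given a further step of the class, the estimate of the reaction energy at B3LYP-D3(BJ)/def2-TZVP is the value at B3LYP-D3(BJ)/def2-SVP plus 3.0 kcal/mol, allowing 0.8 kcal/mol, as far as that span reaches from the median; it is the shift's spread that the margin measures: how near either level comes to the true value is another matter. Worked on this step, -20.7 kcal/mol plus 3.0 kcal/mol makes -17.7 kcal/mol; the value computed at B3LYP-D3(BJ)/def2-TZVP is -19.5 kcal/mol; the difference, 1.8 kcal/mol, is outside the margin; taken over unchanged, the value at B3LYP-D3(BJ)/def2-SVP would lie 1.2 kcal/mol from the one at B3LYP-D3(BJ)/def2-TZVP: closer than the rule's estimate. On the same geometries the more reliable ωB97M-V/def2-TZVP gives this step a reaction energy of -32.6 kcal/mol.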